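Take the reacting atoms in `C/[N+:7]([O-:5])=[CH:4]/c1ccccc1Cl.C1CC1[C:8]#[CH:2]>>C[N:7]1[O:5][CH:2]=[C:8](C2CC2)[C@@H:4]1c1ccccc1Cl` one by one. C4 carries a hydrogen and an ortho-chlorophenyl ring and is double-bonded to N7. N7 carries a methyl group and a positive formal charge, and O5 on it carries the negative one. In the partner, C8 bears the cyclopropyl group and C2 is the terminal carbon with its hydrogen, the two joined by a triple bond.

The step drawn here, read from left to right, is a 1,3-dipolar cycloaddition of a nitrone to an alkyne.

What must change? C4-C8 forms and O5-C2 forms. In the same step C4-N7 drops to a single bond and C8-C2 drops to a double bond. The new ring has five members: O5, N7, C4, C8 and C2. C4 carries four different groups in the product, so the product holds a stereocentre.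

How hard should this be? The forecaster reasoned that the cyclopropyl group would activate the alkyne only weakly. It reasoned that the aryl ring on C4 would have to twist out of conjugation. The forecaster judged the barrier above the separated molecules from these two points.

How much energy should the step release? The forecaster reasoned that giving up the triple bond and the carbon-nitrogen double bond for two new sigma bonds and a ring double bond would release a great deal. It thought that lost aryl conjugation and the weak nitrogen-oxygen bond would temper this.

How high is the saddle point? What follows is electronic energy at ωB97M-V/def2-TZVP on geometries from B3LYP-D3(BJ)/def2-SVP in the gas phase, with each barrier counted from the separated molecules, wherever nothing else is named. The calculation finds a barrier of 15.5 kcal/mol above the separated molecules, in electronic energy at ωB97M-V/def2-TZVP//B3LYP-D3(BJ)/def2-SVP in the gas phase. The blind forecast of 17.0 kcal/mol for the barrier in electronic energy above the separated molecules at ωB97M-V/def2-TZVP//B3LYP-D3(BJ)/def2-SVP in the gas phase lies 1.5 kcal/mol over the calculated value and counts as a hit.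

From where is that count taken? The two partners also form a complex, and that minimum gives a zero of its own. The same saddle point then shows a barrier of 22.3 kcal/mol above the complex of the two partners, in electronic energy at ωB97M-V/def2-TZVP//B3LYP-D3(BJ)/def2-SVP in the gas phase.

The gap between the two starting points has a figure of its own: counted from the complex of the two partners the barrier in electronic energy at B3LYP-D3(BJ)/def2-SVP in the gas phase is 8.9 kcal/mol higher than counted from the separated molecules. Keep basis-set superposition in mind: with a double-zeta basis, partners that sit close use each other's basis functions, so the complex and the saddle point both come out a few kcal/mol too low relative to the separated molecules.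

What do other levels make of the same saddle point? With the saddle point and the minima on both sides kept as optimised at B3LYP-D3(BJ)/def2-SVP, the barrier in electronic energy above the separated molecules in the gas phase comes to 10.7 kcal/mol at B3LYP-D3(BJ)/def2-SVP, 16.5 kcal/mol at ωB97X-D/6-311+G(d,p), 13.0 kcal/mol at ωB97X-D/def2-SVP, 18.5 kcal/mol at ωB97X-D/def2-TZVP and 15.5 kcal/mol at ωB97M-V/def2-TZVP. Shift by shift, in electronic energy in the gas phase, the change from B3LYP-D3(BJ)/def2-SVP to ωB97X-D/def2-SVP//B3LYP-D3(BJ)/def2-SVP raises the barrier, counted from the separated molecules, by 2.3 kcal/mol. Next, in electronic energy in the gas phase, the change from B3LYP-D3(BJ)/def2-SVP to ωB97X-D/def2-TZVP//B3LYP-D3(BJ)/def2-SVP raises the barrier, counted from the separated molecules, by 7.8 kcal/mol. Finally, in electronic energy in the gas phase, the change from B3LYP-D3(BJ)/def2-SVP to ωB97X-D/6-311+G(d,p)//B3LYP-D3(BJ)/def2-SVP raises the barrier, counted from the separated molecules, by 5.8 kcal/mol.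

Where does the step lead? The path has a -40.6 kcal/mol reaction energy between the minima at the two ends of the path, in electronic energy at ωB97M-V/def2-TZVP//B3LYP-D3(BJ)/def2-SVP in the gas phase. The calculation also has a -35.8 kcal/mol reaction energy between the minima at the two ends of the path, in electronic energy at B3LYP-D3(BJ)/def2-SVP in the gas phase. The two sides show a -47.4 kcal/mol reaction energy between the separate, relaxed molecules of the two sides, in electronic energy at ωB97M-V/def2-TZVP//B3LYP-D3(BJ)/def2-SVP in the gas phase. The blind forecast of -41.0 kcal/mol for the reaction energy in electronic energy between the separate, relaxed molecules of the two sides at ωB97M-V/def2-TZVP//B3LYP-D3(BJ)/def2-SVP in the gas phase lies 6.4 kcal/mol over the calculated value.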